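The bonds to be made can be read from the drawing, `C/[N+:8]([CH2-:2])=[CH:1]/[C:9](C)=O.C[C:3](CC#N)=[CH2:5]>>C[N:8]1[CH2:2][C@@:3](C)(CC#N)[CH2:5][C@H:1]1[C:9](C)=O`: C1-C5 and C2-C3 form, and C5-C3 and C1-N8 each drop to a single bond. The step drawn here, read from left to right, is a 1,3-dipolar cycloaddition of an azomethine ylide to an alkene. Partner A is `[CH2-:2]/[N+:8](C)=[CH:1]\[C:9](C)=O`, which bears C1, C2, N8 and C9, and partner B is `[CH2:5]=[C:3](C)CC#N`, which bears C3 and C5.

What sits on the reacting atoms? C1 carries one hydrogen and the carbonyl carbon C9, which bears a methyl group and the oxygen. C2 is a methylene end with the formal negative charge, and N8, with the formal positive charge, carries a methyl group. On partner B, C5 is a methylene end, while C3 carries a methyl group and a methylene group that leads to the cyano group. The product holds a five-membered ring with one nitrogen in it.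

Two terms need fixing before the numbers come: by bond order is meant the Wiberg bond order in the IAO basis, by charge the IAO charge, at B3LYP-D3(BJ)/def2-SVP. The questions are then plain. Which partner gives electrons to the other? How long are the new bonds at the transition state, and how far has each come? How high is the climb, and where does the step end?

Start with the two orbital gaps: the gap from the HOMO of partner A to the LUMO of partner B at B3LYP-D3(BJ)/def2-SVP, 4.9 eV, is smaller than the gap from the HOMO of partner B to the LUMO of partner A at B3LYP-D3(BJ)/def2-SVP, 6.2 eV. On the charge, partner A has given up 0.09 e of charge at the transition state, and partner B has taken up 0.09 e of charge at the transition state.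

Now the geometry. In shape this transition state is endo, with methyl as the reference group on the alkene, and s-cis for the carbonyl group on C1. Its two forming bonds stand at 2.45 Å for C1-C5 and 2.25 Å for C2-C3 at the transition state. The product structure has a C1-C5 distance of 1.54 Å at the product end of the path and a C2-C3 distance of 1.57 Å. How far do those distances translate into bonding? The bond orders are C1-C5 with a bond order of 0.26 at the transition state and C2-C3 with a bond order of 0.35. For the bond between the two alkene carbons, the calculation has C5-C3 with a bond order of 1.54. The two forming bonds have made 31% of their change in bond order on average. The saddle point is early, and along the path the bonds change in one stage.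

What does it cost to reach this point? Here the level is ωB97X-D/def2-SVP//B3LYP-D3(BJ)/def2-SVP in the gas phase, energies are told in electronic energy and a barrier is measured from the separated molecules, save where something else is named. The calculation gives a barrier that comes to 4.0 kcal/mol in electronic energy above the separated molecules at ωB97X-D/def2-SVP//B3LYP-D3(BJ)/def2-SVP in the gas phase. A sceptic also asks what a polar continuum does to the climb: at B3LYP-D3(BJ)/def2-SVP, in electronic energy, the SMD (solvation model based on density) continuum model of acetonitrile in place of the gas phase raises the barrier, counted from the separated molecules, by 2.7 kcal/mol.

Where does the step end? The computed balance is a reaction energy that comes to -61.9 kcal/mol in electronic energy between the separate, relaxed molecules of the two sides at ωB97X-D/def2-SVP//B3LYP-D3(BJ)/def2-SVP in the gas phase. This step's reaction energy is better taken from ωB97M-V/def2-TZVP, which on the same geometries gives -57.7 kcal/mol.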